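A: Take `CCO[C:4](=[CH2:3])[CH2:2][N+:5](C)(C)[O-:9]>>CCO[C:4]([CH2:3][O:9][N:5](C)C)=[CH2:2]`. C3-O9 forms and C2-N5 breaks.

B: And what happens along the three-carbon chain?

A: C3-C4 drops to a single bond and C4-C2 rises to a double bond. The ethoxy group stays on C4, the two methyl groups stay on N5, and the formal charges on N5 and O9 are gone in the product.

B: What do we call the step?

A: As drawn, from left to right, this step is a [2,3]-Meisenheimer rearrangement of an allylic amine oxide.

B: How high is the saddle point on this route? And when somebody quotes "the barrier", which number is meant?

A: For the count, what follows is electronic energy at ωB97M-V/def2-TZVP on geometries from B3LYP-D3(BJ)/def2-SVP in the gas phase, with each barrier counted from the reactant at its lowest located minimum, wherever nothing else is named. The calculation finds a barrier of 28.3 kcal/mol above the reactant at its lowest located minimum, in electronic energy at ωB97M-V/def2-TZVP//B3LYP-D3(BJ)/def2-SVP in the gas phase.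

B: That is the bare electronic energy. Which term comes next?

A: Zero-point energy is the vibrational energy that a molecule keeps even in its lowest vibrational level. With that term included, the saddle point stands at a barrier of 26.5 kcal/mol above the reactant at its lowest located minimum, in electronic energy with zero-point energy at ωB97M-V/def2-TZVP//B3LYP-D3(BJ)/def2-SVP in the gas phase.

B: And enthalpy?

A: For enthalpy the value is a barrier of 26.3 kcal/mol above the reactant at its lowest located minimum, in enthalpy at ωB97M-V/def2-TZVP//B3LYP-D3(BJ)/def2-SVP in the gas phase.

B: Now free energy?

A: Here the saddle point stands at a barrier of 27.6 kcal/mol above the reactant at its lowest located minimum, in free energy (harmonic, 1 atm) at ωB97M-V/def2-TZVP//B3LYP-D3(BJ)/def2-SVP in the gas phase.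

B: Does that step look the same with the method used for the geometries?

A: At B3LYP-D3(BJ)/def2-SVP in the gas phase, free energy (harmonic, 1 atm) in place of electronic energy moves the barrier, counted from the reactant at its lowest located minimum, by 0.7 kcal/mol: the two values count as about the same.

B: What happens once the low modes get their own treatment?

A: That treatment brings a barrier of 27.0 kcal/mol above the reactant at its lowest located minimum, in free energy (low modes after Grimme, 1 atm) at ωB97M-V/def2-TZVP//B3LYP-D3(BJ)/def2-SVP in the gas phase.

B: And the standard state?

A: Changing it in the harmonic treatment brings a barrier of 27.6 kcal/mol above the reactant at its lowest located minimum, in free energy (harmonic, 1 M) at ωB97M-V/def2-TZVP//B3LYP-D3(BJ)/def2-SVP in the gas phase. Changing it in the low-mode treatment brings a barrier of 27.0 kcal/mol above the reactant at its lowest located minimum, in free energy (low modes after Grimme, 1 M) at ωB97M-V/def2-TZVP//B3LYP-D3(BJ)/def2-SVP in the gas phase.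

B: From where else can the count start?

A: The reactant end of the path is a minimum of its own, and from it the calculation has a barrier of 25.2 kcal/mol above the minimum at the reactant end of the path, in electronic energy at ωB97M-V/def2-TZVP//B3LYP-D3(BJ)/def2-SVP in the gas phase.

B: Where does the step lead, once `C=C(CON(C)C)OCC` is reached?

A: The step has a reaction energy of -10.8 kcal/mol between the minima at the two ends of the path, in electronic energy at ωB97M-V/def2-TZVP//B3LYP-D3(BJ)/def2-SVP in the gas phase. It also shows a reaction energy of -14.8 kcal/mol between the minima at the two ends of the path, in electronic energy at B3LYP-D3(BJ)/def2-SVP in the gas phase.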